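At the reactant end of the path I have two molecules, each just as it comes out of the bottle: the alkyne `CC(C)C[C:8]#[CH:1]` and the borane `C1CO[BH:4]O1`. The alkyne is a terminal one: C1 carries its own hydrogen, and C8 carries the isobutyl chain. The borane is a five-membered ring of two oxygens, two carbons and one boron. That boron, B4, is bonded to the two ring oxygens and to one hydrogen, H4.

The step as drawn runs `CC(C)C[C:8]#[CH:1].C1CO[BH:4]O1>>CC(C)C[C:8](=[CH2:1])[B:4]1OCCO1`.

The step drawn here, read from left to right, is a hydroboration of an alkyne by a free monomeric borane, boron and hydrogen adding to one side over four centres.

Reading the drawing, I can list the bonds to watch. C8-B4 forms. C1-H4 forms. B4-H4 breaks. So the boron ends up on the inner carbon C8 and the former H4 on the terminal carbon C1, which then carries two hydrogens as the methylene end of the alkene `[CH2:1]=[C:8](CC(C)C)[B:4]1OCCO1`. C8 and C1 are joined by a triple bond on the left of the drawing and by a double bond on the right. The isobutyl chain stays on C8, the two oxygens stay on B4, and nothing in the carbon part of the ring is drawn as changing.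

Unless something else is named, barriers are counted from the complex of the two partners and given in electronic energy, in the gas phase, at B3LYP-D3(BJ)/def2-SVP. Bond orders are Wiberg bond orders in the IAO basis.

Start with the distance from C8 to B4 and the distance from C1 to H4: 2% into the stretch of the path in which the bonds change, the electronic energy at B3LYP-D3(BJ)/def2-SVP in the gas phase stands at 21.1 kcal/mol above the complex of the two partners; C8-B4 is 2.38 Å long (bond order 0.13), C1-H4 is 2.32 Å long (0.00), B4-H4 is 1.20 Å long (0.93).

Where does the transition state lie, counted along the stretch in which C8-B4, C1-H4 and B4-H4 change? 55% of the stretch of the path in which the bonds change lies before the transition state. The three forming and breaking bonds have made 36% of their change in bond order at the transition state, on average: by that measure (under 40% early, over 60% late) it is early; where it lies on the way, in per cent of the stretch, is another measure. Along the path the bonds change in one stage.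

How high does the transition state stand for this pair of reagents? The calculation gives a 37.7 kcal/mol barrier above the complex of the two partners, in electronic energy at B3LYP-D3(BJ)/def2-SVP in the gas phase. Right beside it stands a 38.9 kcal/mol barrier above the complex of the two partners, in electronic energy at ωB97M-V/def2-TZVP//B3LYP-D3(BJ)/def2-SVP in the gas phase.

Now look again at H4 and its two neighbours, B4 and C1, and at C8: 99% into the stretch of the path in which the bonds change, the electronic energy at B3LYP-D3(BJ)/def2-SVP in the gas phase stands at 4.9 kcal/mol below the complex of the two partners; C8-B4 is 1.50 Å long (bond order 0.91), C1-H4 is 1.11 Å long (0.91), B4-H4 is 2.03 Å long (0.04).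

The point at 99% of that stretch is not the path's end: its energy stands 37.3 kcal/mol above the minimum at the product end of the path. The step comes out with a reaction energy that comes to -42.2 kcal/mol between the minima at the two ends of the path, in electronic energy at B3LYP-D3(BJ)/def2-SVP in the gas phase.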